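The reactant `C=[CH:8][N:4](C)[C:2](C)=[O:9]` has three groups on N4: a methyl group, a vinyl group joined through C8, and an acetyl group joined through C2. C2 carries its own methyl group and the double bond to O9. C8 carries one hydrogen and the methylene end of the vinyl group. That hydrogen is named H8 after its carbon, which is also labelled in the second drawing of the same reactant, `C=[CH:8][N:4](C)[C:2](C)=O`.

What can these groups do? This reactant has two channels. Channel 1 is `C=[CH:8][N:4](C)[C:2](C)=[O:9]>>C=[CH:8][O:9]/[C:2](C)=[N:4]/C`. C8-O9 forms and N4-C8 breaks. In the reactant the vinyl group is bonded to N4, and in the product it is bonded to O9. N4-C2 rises to a double bond, and C2-O9 drops to a single bond. The product side is one molecule. At the transition state the reacting atoms C8, N4, C2 and O9 form a ring of four atoms.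

And the other channel? Channel 2 is `C=[CH:8][N:4](C)[C:2](C)=O>>C=[C:8]=[N:4]C.C[CH:2]=O`. C2-H8 forms, while C8-H8 and N4-C2 break. N4-C8 rises to a double bond. The product side is two molecules: in one, C8 carries two double bonds; in the other, the former H8 is bonded to the carbonyl carbon C2. At the transition state the reacting atoms C2, H8, C8 and N4 also form a ring of four atoms.

What would one expect from the structures alone? The forecaster reasoned that the strong new carbon-oxygen bond would partly repay the carbon-nitrogen bond being lost. It thought that the lone pairs on nitrogen and oxygen would help hold the vinyl group between them. It argued that channel 2 would have to break one of the strongest carbon-hydrogen bonds available. The forecaster thought that a hydrogen at a corner of the ring would force a tight geometry on the transfer. It judged that the fragmentation would be strongly endothermic, and that the transition state would carry that burden. The forecaster expected that channel 1 would have the lower barrier, and it thought that the gap would be clear.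

Barriers are counted from the reactant as the data set optimised it on its own; unless something else is named they are given in electronic energy, in the gas phase, at B3LYP-D3/TZVP. The energies are the RGD1 data set's own, at B3LYP-D3/TZVP; the set assigned each saddle point to its reaction with a trained classifier and reports no path followed from any of them at a DFT level; bond orders and charges are ours, at B3LYP-D3(BJ)/def2-SVP on the data set's geometries. The two barriers: the blind forecast that channel 1 would have the lower barrier holds: the barrier in electronic energy at B3LYP-D3/TZVP in the gas phase (above the reactant as the data set optimised it on its own) on channel 1, 64.4 kcal/mol, is lower than that on channel 2, 92.0 kcal/mol. The blind forecast of 20.0 kcal/mol for the gap by which channel 1 would lie below the other, both barriers taken in electronic energy at B3LYP-D3/TZVP in the gas phase (above the reactant as the data set optimised it on its own), came out 7.6 kcal/mol too small.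

In the calculation, channel 1 has the lower barrier of the two channels told here: the barrier in electronic energy at B3LYP-D3/TZVP in the gas phase (above the reactant as the data set optimised it on its own) of channel 2 lies 27.6 kcal/mol above that of channel 1.

What does the calculation give for the product sides? The reaction energy in electronic energy at B3LYP-D3/TZVP in the gas phase (between the molecules of the two sides, each as the data set optimised it on its own) on channel 2, 40.4 kcal/mol, is higher than that on channel 1, 22.2 kcal/mol.

Now the saddle points themselves. The charges are IAO charges and the bond orders are of Wiberg's kind, in the IAO basis, at B3LYP-D3(BJ)/def2-SVP on the data set's geometries. Where do they stand between the two sides? The transition state is central in both channels.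

How far has each changing bond come? On the two bonds at C8 in channel 1: C8-O9 stands at 55% of its change in bond order at the transition state of channel 1, and N4-C8 stands at 55% of its change in bond order. Set side by side, at the transition state of channel 1, C8-O9 and N4-C8 are about equally far along.

Channel 2 has three bonds to look at. Around H8: C2-H8 stands at 51% of its change in bond order at the transition state of channel 2, and C8-H8 stands at 61% of its change in bond order. At the acetyl carbon, N4-C2 stands at 62% of its change in bond order. Of the two bonds that break, N4-C2 and C8-H8 are about equally far along at the transition state of channel 2.

Which charges do the atoms shared by both rings carry? The calculation has C8 with a charge of 0.09 e at the transition state of channel 1 and C8 with a charge of 0.18 e at the transition state of channel 2. For the nitrogen it has N4 with a charge of -0.24 e at the transition state of channel 1 and N4 with a charge of -0.33 e at the transition state of channel 2.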